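`C=[CH:4][CH:5]=[C:9]=N`

In the reactant as drawn, a methylene end sits on C4, which also carries H4, and a nitrogen bearing one hydrogen sits on C9: `C=[CH:4][CH:5]=[C:9]=N>>[H]/N=[CH:9]\[CH:5]=[C:4]=C`. The steps classed with this one are steps that start from one molecule, taken from a public data set and computed anew; they share one pattern of bonds with it: a carbon-hydrogen bond forms, a carbon-hydrogen bond breaks, a carbon-carbon single bond becomes a double bond and a carbon-carbon double bond becomes a single bond. The sorting looks at the changing bonds and at which of them share an atom, at nothing beyond in the molecule; the members hold up to 8 non-hydrogen atoms. The reactant is an open chain of four carbon atoms that ends in nitrogen. Its vinyl group, with C4 as the inner carbon, is joined through the single bond C5-C4 to a ketenimine unit, in which C5, bearing one hydrogen, is double-bonded to C9 and C9 is double-bonded to nitrogen. C9 carries no hydrogen in the reactant. C4 and C9 are both bonded to C5, so the reacting atoms are three consecutive carbons and the one hydrogen H4. The C4-H4 bond breaks and the C9-H4 bond forms, which puts H4 on the other end of that carbon stretch. C5-C4 rises to a double bond and C5-C9 drops to a single bond. At the saddle point C4, C5, C9 and H4 make up a ring of four atoms. In the product C9 is an imine carbon bearing the former H4, and C4, now free of hydrogen, is the central carbon of an allene. The two barriers told here count from the minimum at the reactant end of the path; in this class one molecule passes through the saddle point; all at B3LYP-D3(BJ)/def2-SVP in the gas phase, the geometries and harmonic frequencies too. A barrier with zero-point energy is the electronic barrier plus the change in the energy that vibrations retain at absolute zero. This step's barrier is 73.9 kcal/mol in electronic energy and 69.9 kcal/mol with zero-point energy: a correction of -4.0 kcal/mol. Among 194 steps of this class the correction runs from -4.6 kcal/mol to -3.4 kcal/mol in four cases of five, with -4.1 kcal/mol as its median; the step told here lies inside that range. With 4.1 kcal/mol taken off, the electronic barrier met the barrier with zero-point energy within 0.7 kcal/mol in at least four of five counted steps; the same serves for a further step of the class. Checked on this step itself: 69.8 kcal/mol from the rule, 69.9 kcal/mol from the calculation, a distance of 0.1 kcal/mol, inside the margin.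

How often such an estimate holds was counted on some computed cases of the class; for further cases it may hold less often.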